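Start with the groups around the reacting atoms, and take the reaction as drawn: `C=C[C:8]#[N+:2][O-:6].CO[C@@H](C)[CH:3]=[O:5]>>C=C[C:8]1=[N:2][O:6][C@H:3]([C@H](C)OC)[O:5]1`. What sits on C8 in `C=C[C:8]#[N+:2][O-:6]`? It carries a vinyl group on one side, and on the other a triple bond to N2. N2 bears the formal plus charge and is joined by a single bond to O6, which bears the formal minus charge. Now turn to `CO[C@@H](C)[CH:3]=[O:5]`. C3 is an aldehyde carbon: it has one hydrogen, a double bond to O5, and a single bond to its neighbouring carbon. That neighbour is a stereocentre as drawn, and it carries a methyl group, a methoxy group and a hydrogen. As drawn, from left to right, this step is a 1,3-dipolar cycloaddition of a nitrile oxide to a carbonyl group. Which end of one partner meets which end of the other? Read the labels and you see that two bonds form. C8-O5 joins the carbon of the nitrile oxide to the carbonyl oxygen, and O6-C3 joins the oxygen of the nitrile oxide to the carbonyl carbon. And what becomes of the multiple bonds? C8-N2 drops from a triple to a double bond, and O5-C3 drops to a single bond. What is new in the product, `C=C[C:8]1=[N:2][O:6][C@H:3]([C@H](C)OC)[O:5]1`? You have a five-membered ring that runs from C8 through N2, O6, C3 and O5 and closes back on C8. C8 now bears the vinyl group, a double bond to N2 and a single bond to O5. C3 bears its hydrogen, O5, O6 and the side chain with the methoxy group, and it is drawn as a stereocentre. The product shows neither of the formal charges.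
Electronic energies in the gas phase, barriers from the separated molecules; both levels on geometries from B3LYP-D3(BJ)/def2-SVP. At M06-2X/def2-TZVP this step's barrier is 13.1 kcal/mol, at ωB97M-V/def2-TZVP 10.1 kcal/mol: a move by -3.0 kcal/mol. Its class, 42 steps computed alike, has a median of -3.3 kcal/mol for that change, with eight of ten from -3.6 kcal/mol to -2.8 kcal/mol: this step lies inside that span. A next step of this class computed alike: its barrier at M06-2X/def2-TZVP plus the class's median, give or take 0.5 kcal/mol, is what to expect at ωB97M-V/def2-TZVP: it held in eight of ten or more of these steps. On this step itself 13.1 kcal/mol with the median added gives 9.8 kcal/mol, 0.3 kcal/mol from the 10.1 kcal/mol at ωB97M-V/def2-TZVP: within that allowance; taken as it is, the barrier at M06-2X/def2-TZVP misses that at ωB97M-V/def2-TZVP by 3.0 kcal/mol; this step is itself among the 42 steps counted.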